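`c1c(C(=O)N(C[CH:1]=[CH2:5])c2[c:3]cncc2Cl)c2c(nc(cc2)C(F)(F)F)c(c1)OC`

The bonds at issue are C1-C3 and C5-C1, and the reaction is drawn as `c1c(C(=O)N(C[CH:1]=[CH2:5])c2[c:3]cncc2Cl)c2c(nc(cc2)C(F)(F)F)c(c1)OC>>c12N(C[C@@H:1]([CH2:5])[c:3]1cncc2Cl)C(=O)c1ccc(c2nc(ccc12)C(F)(F)F)OC`. C1-C3 forms between the ring carbon C3, which carries the unpaired electron in the reactant, and the inner alkene carbon C1. C5-C1 turns into a single bond, and the product carries the unpaired electron on the methylene carbon C5. Nothing is drawn as breaking. As drawn, the step is a closure of a five-membered ring by an aryl radical on an allyl group.

Which groups stand beside the reacting atoms? C3 belongs to a pyridine ring and is bonded to the ring carbon that carries the amide nitrogen; the chlorine sits on the other carbon neighbour of that ring carbon. C1 bears one hydrogen and is joined through a methylene group to the same amide nitrogen, whose carbonyl group is attached to a quinoline ring bearing methoxy and trifluoromethyl groups.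

How close do C1 and C3 come at the transition state, and how long is C5-C1 there? The transition state has C1-C3 at 2.28 Å at the transition state and a C5-C1 distance of 1.35 Å at the transition state. For comparison, the optimised structures have a C5-C1 separation of 1.32 Å at the path's reactant end and a C5-C1 distance of 1.48 Å at the product end of the path. The ring closure itself appears as a C1-C3 distance of 1.52 Å at the product end.

How high does the barrier lie, and where does the product lie in energy? For the energies, the zero is the reactant-side minimum, in gas-phase electronic energy. Behind energies and geometries stands OrbMol v2 (a neural network potential). This closure has a barrier of 2.9 kcal/mol. For the step as a whole, the calculation shows a reaction energy of -33.5 kcal/mol, from start to end of the path. The path was traced from one starting conformer. The potential was built to copy ωB97M-V with def2-TZVPD.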